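Begin at the reactant end of the path, where every bond is still as drawn on the left of this scheme: `FC(F)[C:3]#[N+:5][S-:9].CS[CH:4]=[CH2:1]>>CS[C@@H:4]1[C:3](C(F)F)=[N:5][S:9][CH2:1]1`. The step drawn here, read from left to right, is a 1,3-dipolar cycloaddition of a nitrile sulfide to an alkene.

Take the left-hand partner, `FC(F)[C:3]#[N+:5][S-:9]`, and read it atom by atom with me. C3 carries the difluoromethyl group and is joined to N5 by a triple bond. N5 bears the positive formal charge and is bonded to S9, which bears the negative one. You now have a chain of three reacting atoms, with C3 and S9 at its two ends.

Now the right-hand partner, `[CH2:1]=[CH:4]SC`. C4 carries a sulfur atom with a methyl group on it, and a double bond joins C4 to C1, the methylene end. Keep the two sulfur atoms apart in your mind: the one with the methyl group stays a substituent on C4 in the drawing, and S9 is the one that enters the ring.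

Next, compare both partners with the product, `CS[C@H:4]1[CH2:1][S:9][N:5]=[C:3]1C(F)F`. Two bonds form: C3-C4 and S9-C1. The product has a five-membered ring, made of three carbons, one nitrogen and one sulfur. Walk round it and you meet C4, C3, N5, S9 and C1, and then C4 again. C3-N5, a triple bond on the left, is a double bond on the right, and C4-C1 drops to a single bond. The product carries no formal charges.

You need two conventions for the path. Unless something else is named, an energy here is an electronic energy at B3LYP-D3(BJ)/def2-SVP in the gas phase, and a barrier is counted from the complex of the two partners. By bond order is meant the Wiberg bond order in the IAO basis.

How long are C3-C4 and S9-C1 at a point on the way up? 24% into the stretch of the path in which the bonds change, the electronic energy at B3LYP-D3(BJ)/def2-SVP in the gas phase stands at 11.0 kcal/mol above the complex of the two partners; C3-C4 is 2.33 Å long (bond order 0.18), S9-C1 is 2.85 Å long (0.16).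

Where does the transition state lie? The transition state lies at 35% of the stretch of the path in which the bonds change. Judged by how far the bond changes have come, the transition state is early.

How high is that transition state? The calculation gives a 12.0 kcal/mol barrier in electronic energy above the complex of the two partners at B3LYP-D3(BJ)/def2-SVP in the gas phase. Beside it stands a 14.5 kcal/mol barrier in electronic energy above the complex of the two partners at ωB97M-V/def2-TZVP//B3LYP-D3(BJ)/def2-SVP in the gas phase. The path has a single stage.

Where do C3-C4 and S9-C1 stand near the close of the stretch in which they change? 98% into the stretch of the path in which the bonds change, the electronic energy at B3LYP-D3(BJ)/def2-SVP in the gas phase stands at 27.4 kcal/mol below the complex of the two partners; C3-C4 is 1.54 Å long (bond order 0.96), S9-C1 is 2.15 Å long (0.88). At 98% of that stretch the path is not yet at its end: the energy there lies 13.3 kcal/mol above the minimum at the product end of the path. For the whole step the calculation finds a -40.7 kcal/mol reaction energy in electronic energy between the minima at the two ends of the path at B3LYP-D3(BJ)/def2-SVP in the gas phase. On the same geometries the more reliable ωB97M-V/def2-TZVP gives this step a reaction energy of -50.7 kcal/mol.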